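`C[CH2:1][OH:4].COC[C:8](c1ccc(Br)cc1)=[O:3]>>C[CH:1]=[O:4].COC[C@H:8](c1ccc(Br)cc1)[OH:3]`

`C[CH2:1][OH:4].COC[C:8](COC)=[O:3]>>C[CH:1]=[O:4].COC[CH:8](COC)[OH:3]`

As drawn, from left to right, either reaction is an uncatalysed transfer of two hydrogens from an alcohol to a carbonyl group.

The single change between the two structures is one group on C8, the carbonyl carbon of the ketone: the 4-bromophenyl member has a benzene ring there, joined to C8 through one ring carbon and bearing bromine at the ring position opposite, and the methoxymethyl member has a methoxymethyl group in that place. The changed group is bonded directly to C8, which is itself a reacting atom and takes on a new bond to hydrogen. The rest of the ketone is common to both: C8 also carries a methoxymethyl group, and the carbonyl oxygen is O3, so the ketone of the methoxymethyl member has two identical arms on C8. The other molecule in both reactions is ethanol, with C1 as the carbon that bears the oxygen O4.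

The bonds are the same in both members. H1 moves from C1 to C8, so H1-C1 breaks and H1-C8 forms. H4 moves from O4 to O3, so O4-H4 breaks and H4-O3 forms. C1-O4 rises to a double bond and C8-O3 drops to a single bond. Ethanol ends as acetaldehyde in both reactions. The ketone ends as a secondary alcohol, with H1 and the hydroxyl group O3-H4 on C8. In the 4-bromophenyl member's product C8 is drawn with a defined configuration; in the methoxymethyl member's product C8 carries the two identical arms.

The numbers compared are electronic energies in the gas phase; a gap is called only where it is larger than 1.0 kcal/mol; a barrier means, for both members, the height above the separated molecules; no structure is optimised anew for either level: the geometries are those of B3LYP-D3(BJ)/def2-SVP.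

For the 4-bromophenyl member the barrier at M06-2X/def2-TZVP is 28.5 kcal/mol, for the methoxymethyl member it is 26.0 kcal/mol, a gap of 2.5 kcal/mol with the methoxymethyl member as the lower.

At ωB97M-V/def2-TZVP the calculation gives 29.7 kcal/mol for the 4-bromophenyl member and 26.9 kcal/mol for the methoxymethyl member, a gap of 2.8 kcal/mol with the methoxymethyl member as the lower.

The 4-bromophenyl member's barrier moves by +1.2 kcal/mol from M06-2X/def2-TZVP to ωB97M-V/def2-TZVP, the methoxymethyl member's by +0.9 kcal/mol; taken as the methoxymethyl member's barrier less the 4-bromophenyl member's, the gap is -2.5 kcal/mol at M06-2X/def2-TZVP and -2.8 kcal/mol at ωB97M-V/def2-TZVP, a move of 0.3 kcal/mol.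

Over 271 counted pairs, made of 267 reactions of this class, a gap moves by 0.2 kcal/mol in the median where a barrier moves by 1.2 kcal/mol (sizes alone), and by 0.3 kcal/mol or less in eight pairs of ten; taken over the 144 pairs whose gap is called at M06-2X/def2-TZVP: the same order at ωB97M-V/def2-TZVP in 133, the other order in none, too close to call in 11; this pair is among those counted.

As for a further pair of this class, the estimate of the gap at ωB97M-V/def2-TZVP is the gap at M06-2X/def2-TZVP, to within 0.3 kcal/mol in eight cases of ten; a single barrier is another matter: its median move, 1.2 kcal/mol, is at least twice the gap's, 0.2 kcal/mol; none of these numbers says how accurate either level is.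

The gap of this pair moves by 0.3 kcal/mol, which lies within the 0.3 kcal/mol that covers eight cases of ten; and the order stands: the lower barrier is the methoxymethyl member's at M06-2X/def2-TZVP and at ωB97M-V/def2-TZVP.

How often such an estimate holds was counted on some computed cases of the class; for further cases it may hold less often.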